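Start with what the forecaster could see, class: the structures, the bonds that change and the question asked. It could see no number of the calculation. You get the same view of the step: `c1c(C[N:6]2C[C@H](CCCC)N3C(=O)[C@@H](C(C)C)ON(C(=O)OCC(C)C)[C@H]3C2)cccc1.[CH3:2][Br:4]>>CCCC[C@H]1C[N@@+:6](Cc2ccccc2)([CH3:2])C[C@@H]2N(C(=O)OCC(C)C)O[C@H](C(C)C)C(=O)N12.[Br-:4]`

As drawn, the step is an SN2 attack on an alkyl halide by a tertiary amine.

Read the drawing first. On the left, N6 carries three carbon neighbours, one of them the benzylic methylene. On the right it carries a fourth, the methyl carbon C2, and a formal positive charge, while bromide stands alone. N6-C2 forms and C2-Br4 breaks.

What can you reason from that alone? The forecaster pictured the lone pair of N6 attacking C2 from behind and expelling bromide in one displacement. The forecaster reasoned that two neutral partners would become a separated charge pair. It argued that only the molecule itself would stabilise that separation. It thought this would push the barrier up and make the transition state late. The forecaster expected N6 to be a good nucleophile. It expected the large polarisable framework to help the developing cation. Bromide should also lower the barrier relative to chloride, the forecaster reasoned. The nearby acyl groups should slightly reduce the basicity of N6, in the forecaster's view. The forecaster concluded that the barrier would come out lower than for small amines. For the geometry, it expected C2-Br4 to be strongly stretched at the transition state. It expected N6-C2 to be fairly short for a forming bond, but clearly longer than in the product.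

Now to the numbers. A neural network potential named OrbMol v2 supplied both energies and geometries. Barriers count from the complex of both partners, as gas-phase electronic energy, save where noted.

How high is the step? The calculation yields a barrier that comes to 31.5 kcal/mol. The blind guess of 19.0 kcal/mol for the barrier lies 12.5 kcal/mol under the calculated value. One starting conformer stands behind the barrier.

What does the transition state look like? Bond orders (Wiberg) and charges come from GFN2-xTB. Take the three reacting atoms: the optimised structure places N6-C2-Br4 at 175° at the saddle point. The two changing bonds show a bond order of 0.38 for N6-C2 in the transition state and a bond order of 0.56 for C2-Br4.

And the lengths? Begin with the breaking bond, where you meet C2-Br4 measuring 1.94 Å in the path's first minimum. Beside it stands C2-Br4 measuring 2.48 Å at the saddle. The guess of 2.48 Å for C2-Br4 is exactly the calculated value.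

Then the forming bond, computed with N6-C2 at 1.50 Å at the product end. Set against that is N6-C2 measuring 1.95 Å at the saddle. The forecast of 2.08 Å for N6-C2 is 0.13 Å longer than the calculated value. The potential was built to copy ωB97M-V in def2-TZVPD.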